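`CC(C)[N:8]=[N+:7]=[N-:3].C/[CH:2]=[CH:4]/C=O>>CC(C)[N:8]1[N:7]=[N:3][C@@H:4](C=O)[C@@H:2]1C`

`C=CC[N:8]=[N+:7]=[N-:3].C/[CH:2]=[CH:4]/C=O>>C=CC[N:8]1[N:7]=[N:3][C@H:4](C=O)[C@H:2]1C`

One class holds both reactions shown: taken from left to right as drawn, either one is a 1,3-dipolar cycloaddition of an azide to an alkene.

The alkene partner is the same in both reactions: the left-hand side of the isopropyl member and of the allyl member holds `C/[CH:2]=[CH:4]/C=O`, an aldehyde with the double bond C2-C4, a methyl group on C2 and the aldehyde carbon on C4. Beside it stands an azide, a chain of the three nitrogens N8, N7 and N3, drawn with a positive charge on N7 and a negative charge on N3. The right-hand side of each member is one neutral molecule with a five-membered ring of N8, N7, N3, C4 and C2. That ring holds two bonds absent from the left-hand side: N8-C2 forms and N3-C4 forms. C2-C4 drops to a single bond, and N8-N7 drops to a single bond; the two formal charges are gone. The one group that is changed stands on N8: an isopropyl group in the isopropyl member, an allyl group in the allyl member. On the left-hand side it is bonded to the end nitrogen of the azide and on the right-hand side to the ring nitrogen, so on both sides it sits directly on an atom whose bonds change. The isopropyl group is attached through its central carbon. The allyl group is attached through its methylene end, which places its carbon-carbon double bond further off, outside the ring.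

The four numbers rest on the structures optimised at B3LYP-D3(BJ)/def2-SVP, on which the harmonic frequencies are computed at the same level; lower means more negative or less positive, and a lower member is named only where the two differ by more than 1.0 kcal/mol; what is compared throughout is the reaction energy at B3LYP-D3(BJ)/def2-SVP in the gas phase; either member's reaction energy is a difference between the separate, relaxed molecules of the two sides: right-hand side less left-hand side; in the zero-point-corrected energy each molecule's electronic energy is raised by the zero-point energy of its harmonic vibrations.

In electronic energy the isopropyl member shows a reaction energy of -23.4 kcal/mol, the allyl member one of -24.8 kcal/mol: a difference of 1.4 kcal/mol, and the allyl member lies lower.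

In the zero-point-corrected energy, -19.5 kcal/mol is computed as the reaction energy of the isopropyl member, -21.0 kcal/mol as that of the allyl member; the allyl member's reaction energy is the lower of the two, by 1.5 kcal/mol.

Run the allyl member's reaction forwards and the isopropyl member's backwards, on paper: the energy of that exchange is the allyl member's reaction energy less the isopropyl member's.

The isopropyl member's reaction energy shifts by +3.9 kcal/mol between electronic energy and the zero-point-corrected energy; the allyl member's shifts by +3.8 kcal/mol; the difference between the two changes by 0.1 kcal/mol, from -1.4 kcal/mol to -1.5 kcal/mol.

From 505 reactions of this class 490 pairs were formed and counted: by size, reaction energies shift by 4.1 kcal/mol in the median and differences change by 0.2 kcal/mol; eight in ten differences change by no more than 0.4 kcal/mol; 350 pairs can be ranked in electronic energy, and in the zero-point-corrected energy the ranking is unchanged in 336, reversed in none and lost, as too close, in 14; this pair is part of that count.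

In the case of one more pair from this class, the difference in electronic energy is kept as the estimate in the zero-point-corrected energy, with 0.4 kcal/mol either way covering eight cases out of ten; in 336 of the 350 ranked pairs the lower member stays the same; for a single reaction energy the median shift is 4.1 kcal/mol, two times the difference's 0.2 kcal/mol or more; the 0.4 kcal/mol reflects how the differences scatter, not how accurate the harmonic treatment is.

In this pair the difference changes by 0.1 kcal/mol, within the rule's 0.4 kcal/mol; in electronic energy as in the zero-point-corrected energy, the lower reaction energy belongs to the allyl member.

How often such an estimate holds was counted on some computed cases of the class; for further cases it may hold less often.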